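Where along its path does the saddle point of this step lie, and how does that position stand among steps of its class?

Begin at the reactant end of the path, before any bond has started to change, with the whole step written out: `CCC(=O)[C:9]1=[C:4](C(=O)OC)[C@@H:1]2O[C@H:8]1[CH:5]=[CH:6]2>>CCC(=O)[c:9]1[c:4](C(=O)OC)[cH:1]o[cH:8]1.[CH:6]#[CH:5]`. As drawn, from left to right, this step is a retro-Diels-Alder loss of an alkyne from a 7-oxanorbornadiene to a furan.

Take the reactant atom by atom. C1 and C8 are its two bridgehead carbons, and each carries one hydrogen. Three links run between them. The shortest is a single oxygen atom, bonded to both. The second runs through C4 and C9, which are joined by a double bond. The third runs through C5 and C6, also joined by a double bond. The six carbons make a six-membered ring, and the oxygen bridges that ring from C1 to C8.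

The two double bonds carry different things. C5 and C6 each bear one hydrogen and nothing else. C4 bears the methyl ester group, and C9 bears the propanoyl group, a ketone with its carbonyl carbon attached directly to C9 and an ethyl chain on the far side. C1 therefore stands next to the ester-bearing carbon, and C8 stands next to the ketone-bearing carbon.

Now read across to the products. C1-C6 breaks, and C8-C5 breaks. Each of these two bonds runs from a bridgehead to the unsubstituted pair of carbons. No new bond forms between atoms that were apart in the reactant. One molecule goes in and two come out. C5 and C6 leave with their hydrogens as `[CH:6]#[CH:5]`, and C5-C6 rises to a triple bond.

The other product is `CCC(=O)[c:9]1[cH:8]o[cH:1][c:4]1C(=O)OC`, a five-membered ring of C1, C4, C9, C8 and the oxygen. The oxygen keeps its bonds to C1 and C8 on both sides of the equation. Written with localised double bonds, the ring has C1-C4 risen to a double bond, C9-C8 risen to a double bond, and C4-C9 dropped to a single bond. The ester group stays on C4 and the propanoyl group stays on C9, and C1 and C8 keep their hydrogens, now as the two ring carbons bonded to oxygen.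

Counted from the minimum at the reactant end of the path, the energies are electronic, at B3LYP-D3(BJ)/def2-SVP in the gas phase; how far a bond has come is measured by the share made of its change in Wiberg bond order from end to end of the path. The barrier comes to 37.0 kcal/mol, the reaction energy to +10.7 kcal/mol. The saddle point has C1-C6 at 2.16 Å (bond order 0.38) and C8-C5 at 2.12 Å (bond order 0.39). There the two breaking bonds have come 60% of their way on the mean; in its class, 90 steps computed alike, the median is 60% and eight of ten lie between 59% and 62%: this step lies at that median. Cut in two at their median reaction energy, +11.2 kcal/mol, these steps part so: the less uphill half has its saddle points at a median of 60%, the other half at 61%: in this class the two halves do not part clearly; this step is of the less uphill half. Over 87 classes computed alike the classes' saddle points lie at a median of 27% in the most downhill third of the classes, by their median reaction energies (-107.9 kcal/mol to -31.5 kcal/mol), of 39% in the middle third and of 51% in the third at the uphill end (-9.5 kcal/mol to +39.7 kcal/mol); this step's class, at +11.2 kcal/mol, stands in the last third; for related steps textbooks know this direction, the more downhill the earlier the saddle point, as the Hammond postulate.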